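Student: How high is the barrier for splitting this five-membered ring into two fragments, and what does the saddle point look like?

Tutor: The forecaster thought at once that nothing about this step would be cheap. Let me put the structures beside that thought. The reactant is `N[CH:6]1[O:8][C:9](=O)N[CH2:2]1`, a ring of five atoms with an amino group on C6. The products are `N[CH:6]=[O:8]` and `O=[C:9]1N[CH2:2]1`, the second a ring of three atoms. Between the two pictures C6-C2 breaks, C9-O8 breaks, and C2-C9 forms. The four reacting atoms C2, C6, O8 and C9 make a ring of four at the saddle point.

Now the reasoning behind the guesses. The forecaster pictured the reactant as a comfortable ring with a well delocalised group around C9. It reasoned that the three-membered product would be a poor place for the nitrogen to delocalise and that its angles would be badly compressed. The forecaster argued that the transition state would have to carry two partly broken bonds and a bent new bond all at once. In the forecaster's view the amino group on C6 was the only help, since it should steady positive character at C6. The forecaster concluded that the barrier should be that of a thermal fragmentation of an unactivated framework. The forecaster held that the products would lie high in energy and that the cost of the small ring would be felt only when the new bond was almost made. On the geometry, it reasoned that the transition state should look like the products, that the forming bond should already be short and that the breaking carbon-carbon bond should be well stretched. The forecaster judged the transition state to be late.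

Next, what the calculation gives, geometry before energy. The saddle point shows C2-C9 at 1.81 Å and C6-C2 at 2.48 Å and C9-O8 at 1.62 Å at the transition state. To judge how much of each bond remains we need a yardstick: by bond order is meant the Wiberg bond order in the IAO basis, by charge the IAO charge, at B3LYP-D3(BJ)/def2-SVP on the data set's geometries. On that yardstick the calculation gives C2-C9 with a bond order of 0.47 at the transition state, C6-C2 with a bond order of 0.18 and C9-O8 with a bond order of 0.57. For the fourth bond of the ring the calculation gives C6-O8 with a bond order of 1.29. On how far each has come: C6-C2 has made 81% of its change in bond order, and C2-C9 has made 49% of its change in bond order. For the carbon-oxygen bond, C9-O8 has made 44% of its change in bond order. Over all of them, on average the three forming and breaking bonds stand at 58% of their change in bond order. The calculation also gives a synchronicity of 0.80 at the transition state. The charges at the two ends of the breaking carbon-carbon bond come out as a charge of 0.31 e on C6 at the transition state and a charge of -0.39 e on C2.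

Now the energies, and a word on conventions: energies are given in electronic energy at B3LYP-D3/TZVP in the gas phase, unless something else is named, and a barrier is counted from the reactant as the data set optimised it on its own. The energies are the RGD1 data set's own, at B3LYP-D3/TZVP; the set assigned the saddle point to this reaction with a trained classifier and reports no path followed from it at a DFT level; bond orders and charges are ours, at B3LYP-D3(BJ)/def2-SVP on the data set's geometries. The calculation gives a barrier of 89.4 kcal/mol in electronic energy at B3LYP-D3/TZVP in the gas phase (above the reactant as the data set optimised it on its own). For the two sides it gives a reaction energy of 47.4 kcal/mol in electronic energy at B3LYP-D3/TZVP in the gas phase (between the molecules of the two sides, each as the data set optimised it on its own). For the back reaction that leaves a 42.0 kcal/mol reverse barrier in electronic energy at B3LYP-D3/TZVP in the gas phase (above the separate products, each as the data set optimised it on its own).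

Finally the verdicts, one guess at a time. On the height: the blind forecast of 75.0 kcal/mol for the barrier in electronic energy at B3LYP-D3/TZVP in the gas phase (above the reactant as the data set optimised it on its own) came out 14.4 kcal/mol too low. On the forming bond: the blind forecast of 1.90 Å for C2-C9 at the transition state came out 0.09 Å too long, which counts as a hit. On the breaking carbon-carbon bond: the forecast of 2.20 Å for C6-C2 came out 0.28 Å too short. On the look of the saddle point: the blind forecast that the transition state would be late does not hold: the transition state is central.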